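Student: What happens in this step, and what does it cost?

Tutor: How close do the two reacting carbons stand at the transition state, and how high is the barrier there? Begin with the step as drawn: `CC(C)(C)c1sc(-c2ccccc2)c([c:3]1)N(C[CH:5]=[CH2:6])C(Nc1c(Cl)c(Cl)ccc1)=O>>c1ccccc1-c1sc(C(C)(C)C)[c:3]2[CH2:6][CH:5]CN(c21)C(=O)Nc1cccc(c1Cl)Cl`.

As drawn, the step is an attack of an aryl radical on an allyl group that makes a six-membered ring.

Read the reactant carefully. C3 is a carbon of the sulfur ring, and as drawn it carries the radical. One neighbour on that ring bears the tert-butyl group, and the other bears a nitrogen. That nitrogen holds the allyl group and a urea carbonyl, whose second nitrogen carries the dichlorophenyl ring. C6 is the terminal carbon of the allyl double bond, and C5 is its inner partner.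

One bond forms, C6-C3, and none breaks as drawn. It closes a ring through C5, the allyl methylene, the nitrogen and the ring carbon that bears it. C6-C5 drops to a single bond, and the radical stands on C5 in the product.

What do the two bonds look like at each stage? The allyl double bond has C6-C5 measuring 1.32 Å at the reactant end of the path. Between the two sides, the calculation shows a C6-C3 length of 2.35 Å in the transition structure, alongside a C6-C5 distance of 1.34 Å in the transition state. The closed ring has C6-C3 measuring 1.51 Å at the end of the path and a C6-C5 distance of 1.49 Å in the path's last minimum.

Now the energies. The source of structures and energies is OrbMol v2, a neural network potential. For these numbers, the zero is the reactant-side minimum, with gas-phase free energy (low modes after Grimme, 1 atm and 298 K). How high is the climb? The ring closure has a barrier of 4.6 kcal/mol. And where does the step finish? The closed radical comes out with a reaction energy of -36.6 kcal/mol, between the minima at either end. The barrier rests on a single starting conformer. The potential stands in for ωB97M-V with def2-TZVPD.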